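The question is how high the barrier of the step `C[Si](C)(C)[c:7]1[cH:9][cH:5]oc(=O)[cH:6]1.Br[C:4]#[CH:3]>>C[Si](C)(C)[C:7]1=[CH:9][C@H:5]2OC(=O)[C@@H:6]1[C:4](Br)=[CH:3]2` stands and how that number moves with the kind of energy, the level of theory and the medium.

In the pyrone ring, C5 carries the ring oxygen and C6 is bonded to the carbonyl carbon of the ester group. C7 is bonded to C6 and bears the trimethylsilyl group, and C9 links C7 to C5. In the alkyne, C4 bears the bromine and C3 a hydrogen. As drawn, the new bonds are C6-C4 and C5-C3, and C7-C9 rises to a double bond, while C3-C4 drops from a triple to a double bond and C5-C9 and C6-C7 drop to single bonds. The step drawn here, read from left to right, is a Diels-Alder reaction of a 2-pyrone with an alkyne.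

The forecaster reasoned that the pyrone would be a reluctant diene because the delocalization of its ring would have to be surrendered on the way to the transition state. It judged that the bromine would polarize the triple bond only modestly. It thought the bromine and the silyl group would give only a weak donor-acceptor match. The forecaster expected a barrier somewhat above that of a simple open-chain diene with a poor dienophile. The forecaster argued that trading pi bonds for two sigma bonds should be strongly downhill, but it thought the lost ring delocalization and the new bridged framework would eat into that gain. It expected the adduct to lie clearly below the separated molecules and less far below than the adduct of an open-chain diene would.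

For all that comes now, barriers are counted from the separated molecules; unless something else is named they are given in electronic energy, in the gas phase, at ωB97M-V/def2-TZVP//B3LYP-D3(BJ)/def2-SVP. The calculation gives a barrier in electronic energy above the separated molecules at ωB97M-V/def2-TZVP//B3LYP-D3(BJ)/def2-SVP in the gas phase that comes to 22.2 kcal/mol. The blind forecast of 27.0 kcal/mol for the barrier in electronic energy above the separated molecules at ωB97M-V/def2-TZVP//B3LYP-D3(BJ)/def2-SVP in the gas phase lies 4.8 kcal/mol over the calculated value.

Zero-point energy is the vibrational energy that a molecule keeps even in its lowest vibrational state. Including it yields a barrier in electronic energy with zero-point energy above the separated molecules at ωB97M-V/def2-TZVP//B3LYP-D3(BJ)/def2-SVP in the gas phase that comes to 22.8 kcal/mol. Enthalpy brings a barrier in enthalpy above the separated molecules at ωB97M-V/def2-TZVP//B3LYP-D3(BJ)/def2-SVP in the gas phase that comes to 22.2 kcal/mol. Free energy brings a barrier in free energy (harmonic, 1 atm) above the separated molecules at ωB97M-V/def2-TZVP//B3LYP-D3(BJ)/def2-SVP in the gas phase that comes to 34.2 kcal/mol. Treating the low modes after Grimme yields a barrier in free energy (low modes after Grimme, 1 atm) above the separated molecules at ωB97M-V/def2-TZVP//B3LYP-D3(BJ)/def2-SVP in the gas phase that comes to 34.9 kcal/mol. The molar standard state brings a barrier in free energy (harmonic, 1 M) above the separated molecules at ωB97M-V/def2-TZVP//B3LYP-D3(BJ)/def2-SVP in the gas phase that comes to 32.3 kcal/mol. With the low modes and the standard state both changed, the saddle point stands at a barrier in free energy (low modes after Grimme, 1 M) above the separated molecules at ωB97M-V/def2-TZVP//B3LYP-D3(BJ)/def2-SVP in the gas phase that comes to 33.0 kcal/mol.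

Turning from kinds of energy to levels, the barrier in electronic energy above the separated molecules in the gas phase, always with the saddle point and the minima on both sides as optimised at B3LYP-D3(BJ)/def2-SVP, comes to 17.2 kcal/mol at B3LYP-D3(BJ)/def2-SVP, 16.0 kcal/mol at B3LYP-D3(BJ)/6-31G(d), 15.7 kcal/mol at PBE0-D3(BJ)/def2-SVP and 22.2 kcal/mol at ωB97M-V/def2-TZVP. Set against the level of the geometries, going from B3LYP-D3(BJ)/def2-SVP to B3LYP-D3(BJ)/6-31G(d)//B3LYP-D3(BJ)/def2-SVP, in electronic energy in the gas phase, lowers the barrier, counted from the separated molecules, by 1.2 kcal/mol, and going from B3LYP-D3(BJ)/def2-SVP to PBE0-D3(BJ)/def2-SVP//B3LYP-D3(BJ)/def2-SVP, in electronic energy in the gas phase, lowers the barrier, counted from the separated molecules, by 1.5 kcal/mol.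

Solvent models come last. Going from the gas phase to a conductor-like polarizable continuum model of acetonitrile at B3LYP-D3(BJ)/def2-SVP, in electronic energy, moves the barrier, counted from the separated molecules, by 0.7 kcal/mol, which counts as about the same, and going from the gas phase to the SMD (solvation model based on density) continuum model of acetonitrile at B3LYP-D3(BJ)/def2-SVP, in electronic energy, moves the barrier, counted from the separated molecules, by 0.6 kcal/mol, which counts as about the same. For the other solvent, going from the gas phase to a conductor-like polarizable continuum model of toluene at B3LYP-D3(BJ)/def2-SVP, in electronic energy, moves the barrier, counted from the separated molecules, by 0.4 kcal/mol, which counts as about the same, and going from the gas phase to the SMD (solvation model based on density) continuum model of toluene at B3LYP-D3(BJ)/def2-SVP, in electronic energy, moves the barrier, counted from the separated molecules, by 0.3 kcal/mol, which counts as about the same.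

The step carries a reaction energy of -44.1 kcal/mol in electronic energy between the minima at the two ends of the path at ωB97M-V/def2-TZVP//B3LYP-D3(BJ)/def2-SVP in the gas phase. The same path has a reaction energy of -40.8 kcal/mol in electronic energy between the minima at the two ends of the path at B3LYP-D3(BJ)/def2-SVP in the gas phase. The separated molecules give a reaction energy of -48.2 kcal/mol in electronic energy between the separate, relaxed molecules of the two sides at ωB97M-V/def2-TZVP//B3LYP-D3(BJ)/def2-SVP in the gas phase. The blind forecast of -19.0 kcal/mol for the reaction energy in electronic energy between the separate, relaxed molecules of the two sides at ωB97M-V/def2-TZVP//B3LYP-D3(BJ)/def2-SVP in the gas phase lies 29.2 kcal/mol over the calculated value.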